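`COC(=O)c1cc[c:6]([O:5]/[C:8](C)=[N:3]/C)cc1`

Notes to self on this aryl shift, methoxycarbonyl member next to hydrogen member. Reading the drawings first: the skeleton is shared. C8 carries a methyl group, a single bond to O5 and a double bond to N3. N3 carries a second methyl group, and O5 sits on the ring carbon C6. The two reactants are `C/N=C(\C)Oc1ccc(C(=O)OC)cc1` for the methoxycarbonyl member and `C/N=C(\C)Oc1ccccc1` for the hydrogen member. The step, written out for the first of them, is `COC(=O)c1cc[c:6]([O:5]/[C:8](C)=[N:3]/C)cc1>>COC(=O)c1cc[c:6]([N:3](C)[C:8](C)=[O:5])cc1`. C6-N3 forms and C6-O5 breaks, so the ring moves from O5 to N3. O5-C8 rises to a double bond and C8-N3 drops to a single bond.

One change separates the members. The ring carbon para to C6 bears a methoxycarbonyl group in one and a hydrogen atom in the other. That group stands on no atom that gains or loses a bond, and on no neighbour of one: it is further off, across the ring.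

The forecaster reasoned that the nitrogen lone pair would push into the ring at C6. It expected negative charge to spread over the ortho and para positions. The plain phenyl ring would have nothing to help hold that charge. The forecaster argued that the ester carbonyl could take charge from the para carbon directly onto its oxygen. It expected the ester member's transition state to be pulled down relative to its own reactant, and it expected that reactant to be only mildly affected. The forecaster concluded that the methoxycarbonyl member would have the lower barrier, and it guessed a size for the gap as well.

What follows is electronic energy at ωB97M-V/def2-TZVP on geometries from B3LYP-D3(BJ)/def2-SVP in the gas phase wherever nothing else is named, with each barrier counted from the reactant at its lowest located minimum. The blind forecast that the methoxycarbonyl member would have the lower barrier holds: the barrier in electronic energy above the reactant at its lowest located minimum at ωB97M-V/def2-TZVP//B3LYP-D3(BJ)/def2-SVP in the gas phase for the methoxycarbonyl member, 37.3 kcal/mol, is lower than that for the hydrogen member, 41.1 kcal/mol. On the size of the gap, the blind forecast of 4.0 kcal/mol for the gap by which the methoxycarbonyl member would lie below the other, both barriers taken in electronic energy above the reactant at its lowest located minimum at ωB97M-V/def2-TZVP//B3LYP-D3(BJ)/def2-SVP in the gas phase, came out 0.2 kcal/mol too large, which counts as a hit. Put as one difference between the members, the barrier in electronic energy above the reactant at its lowest located minimum at ωB97M-V/def2-TZVP//B3LYP-D3(BJ)/def2-SVP in the gas phase of the methoxycarbonyl member lies 3.8 kcal/mol below that of the hydrogen member.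

Now the two transition states. By bond order is meant the Wiberg bond order in the IAO basis, by charge the IAO charge, at B3LYP-D3(BJ)/def2-SVP. The transition state is central in both members. For the forming and breaking bonds as a pair, the mean share of their change in bond order that the two forming and breaking bonds have made at the transition state of the hydrogen member, 46%, and that at the transition state of the methoxycarbonyl member, 45%, are about the same.

Start at C6, the atom shared by C6-N3 and C6-O5. The calculation has 0.26 e on C6 at the transition state of the methoxycarbonyl member and 0.24 e on C6 at the transition state of the hydrogen member. The forming bond ends on N3, where the two members show -0.21 e on N3 at the transition state of the methoxycarbonyl member and -0.23 e on N3 at the transition state of the hydrogen member. The breaking bond ends on O5, with -0.38 e on O5 at the transition state of the methoxycarbonyl member beside -0.40 e on O5 at the transition state of the hydrogen member.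

How evenly do the two bonds change? The synchronicity at the transition state of the methoxycarbonyl member, 0.84, is smaller than that at the transition state of the hydrogen member, 0.92.

At the product end of the step, the reaction energy in electronic energy between the separate, relaxed molecules of the two sides at ωB97M-V/def2-TZVP//B3LYP-D3(BJ)/def2-SVP in the gas phase for the hydrogen member, -20.1 kcal/mol, and that for the methoxycarbonyl member, -19.2 kcal/mol, are about the same.

For a last comparison of the barriers, the barrier in electronic energy above the reactant at its lowest located minimum at B3LYP-D3(BJ)/def2-SVP in the gas phase for the methoxycarbonyl member, 37.4 kcal/mol, is lower than that for the hydrogen member, 40.8 kcal/mol.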